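`FC(F)[C:5]#[N+:7][S-:1].CO[C@H](C)[CH:3]=[O:8]`

Two bonds have to be made, C5-O8 and S1-C3, and none has to be broken outright, in the reaction `FC(F)[C:5]#[N+:7][S-:1].CO[C@H](C)[CH:3]=[O:8]>>CO[C@H](C)[C@@H:3]1[S:1][N:7]=[C:5](C(F)F)[O:8]1`. The step drawn here, read from left to right, is a 1,3-dipolar cycloaddition of a nitrile sulfide to a carbonyl group. On the left stands `FC(F)[C:5]#[N+:7][S-:1]`, with S1, N7 and C5 in a row. S1 ends the row with a formal negative charge, N7 carries the formal positive charge, and C5, triple-bonded to N7, bears a difluoromethyl group. Its partner `CO[C@H](C)[CH:3]=[O:8]` is an aldehyde: C3 carries one hydrogen, a double bond to O8, and a neighbouring stereocentre with a methoxy group and a methyl group. On the right stands `CO[C@H](C)[C@H:3]1[O:8][C:5](C(F)F)=[N:7][S:1]1`, a neutral molecule with a five-membered ring of two carbons, one nitrogen, one oxygen and one sulfur. In it O8-C3 drops to a single bond, and C5-N7 is a double bond where the left side has a triple bond. The new bond C5-O8 links the carbon bearing the difluoromethyl group to the former carbonyl oxygen. The new bond S1-C3 closes the ring at the former carbonyl carbon. C3 now has S1, O8, a hydrogen and the methoxy-bearing side chain, and is drawn as a defined stereocentre. The formal charges on S1 and N7 are gone. The geometries come from B3LYP-D3(BJ)/def2-SVP and stay the same at both levels; each reaction energy is taken between the separate, relaxed molecules of the two sides; the comparison is of electronic energies in the gas phase. The reaction energy of this step is -41.5 kcal/mol at B3LYP-D3(BJ)/def2-SVP, -37.7 kcal/mol at B3LYP-D3(BJ)/def2-TZVP: the reaction energy shifts by +3.8 kcal/mol. Within the class, over 63 counted steps, the median shift is +2.9 kcal/mol and eight of ten fall between +2.2 kcal/mol and +3.5 kcal/mol; this step is among those counted and lies over that span. Given a further step of the class, the reaction energy at B3LYP-D3(BJ)/def2-TZVP is estimated as the one at B3LYP-D3(BJ)/def2-SVP plus 2.9 kcal/mol, with a margin of 0.7 kcal/mol, as far as that span reaches from the median; what the margin covers is the shift's spread among the counted steps, not the error of either level. This step by the rule: -41.5 kcal/mol plus 2.9 kcal/mol comes to -38.6 kcal/mol, where B3LYP-D3(BJ)/def2-TZVP gives -37.7 kcal/mol, 0.9 kcal/mol away, outside the margin. B3LYP-D3(BJ)/def2-TZVP puts this step's reaction energy too high: on the same geometries ωB97M-V/def2-TZVP gives -49.1 kcal/mol.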